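Start with what sits on the reacting carbons in `CC(=O)[C@:2]1([Se@@:3](C)=[O:9])CCCC[CH2:7]1>>CC(=O)[C:2]1=[CH:7]CCCC1.C[Se:3][OH:9]`. C2 is a ring carbon of a six-membered carbocycle with no hydrogen on it: it carries an acetyl group and the selenium Se3, and its other two bonds run into the ring. Se3 bears a methyl group and the oxygen O9, drawn doubly bonded to selenium. C2 has two ring neighbours, both methylene carbons, and the labels pick out C7, with H7 as one of its two hydrogens.

As drawn, from left to right, this step is a selenoxide syn elimination.

The left side is a single molecule, and the right side is two. Oxygen O9 on selenium and H7 on C7 are the pair that bond: H7-O9 forms and H7-C7 breaks. C2-Se3 breaks as well, and the selenium unit leaves the ring carbon. Two bonds then change order: C7-C2 rises to a double bond and Se3-O9 drops to a single bond. The reacting atoms are C2, Se3, O9, H7 and C7, and at the saddle point they form a ring of five atoms, with the acetyl carbonyl group s-cis to the forming C7-C2 double bond. The acetyl group, the methyl group on selenium and the other four ring carbons appear in none of these bond changes.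

New on the right are a cyclohexene ring, with the acetyl group on the alkene carbon C2 and one hydrogen left on C7, and a small selenium species in which Se3 bears the methyl group and a hydroxyl group made of O9 and the former H7.

Gas phase, electronic energies, barriers from the reactant at its lowest located minimum; the geometries come from B3LYP-D3(BJ)/def2-SVP. At B3LYP/def2-SVP this step's barrier is 17.1 kcal/mol, at B3LYP-D3(BJ)/def2-SVP 17.7 kcal/mol: a move by +0.6 kcal/mol. Its class, 62 steps computed alike, has a median of +0.7 kcal/mol for that change, with eight of ten from +0.1 kcal/mol to +1.1 kcal/mol: this step lies inside that span. For a next step of this class computed alike: add the class's median to the barrier at B3LYP/def2-SVP and allow for 0.6 kcal/mol: in eight of ten or more of these steps the sum lay that near the barrier at B3LYP-D3(BJ)/def2-SVP. On this step itself 17.1 kcal/mol with the median added gives 17.8 kcal/mol, 0.1 kcal/mol from the 17.7 kcal/mol at B3LYP-D3(BJ)/def2-SVP: within that allowance; with nothing added the two barriers lie 0.6 kcal/mol apart; this step is itself among the 62 steps counted. This step's barrier is better taken from ωB97M-V/def2-TZVP, which on the same geometries gives 28.4 kcal/mol.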